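What can be read off the drawing, before any calculation is consulted? The furan `CO[c:9]1[cH:6][cH:3][cH:5]o1` carries a methoxy group on C9, and C5 is the carbon on the opposite side of the ring oxygen. Neither C5 nor C9 bears anything that differs between the two reactions. The aldehyde `[O:4]=[CH:8]c1ccccc1Cl` has a 2-chlorophenyl group on its carbonyl carbon C8, and the aldehyde `O=CC1CCC1` has a cyclobutyl group on that same carbon. The reaction of the first pair is drawn as `CO[c:9]1o[cH:5][cH:3][cH:6]1.Clc1ccccc1[CH:8]=[O:4]>>CO[C@@:9]12O[C@@H:5]([CH:3]=[CH:6]1)[C@H:8](c1ccccc1Cl)[O:4]2`. Two bonds form, C5-C8 and C9-O4. C8-O4 drops to a single bond, and C3-C6 rises to a double bond. The one change therefore sits directly on C8, an atom that gains a bond.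

What should a change at that position do? A drawing alone gives no barrier, so the only expectation available comes from a forecaster who saw the structures and no numbers. The forecaster reasoned that the barrier would hang mainly on how electrophilic C8 would be. The forecaster thought the cyclobutyl group would push electron density towards the carbonyl and make C8 less inviting to C5. The forecaster argued that the ortho chlorine would drain density from the aryl ring and leave C8 more electrophilic. The forecaster expected the aryl ring to spread out some of the charge rearrangement. The forecaster judged that the ortho chlorine would cost little. The forecaster concluded that the 2-chlorophenyl member would have a clearly lower barrier.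

The setting, unless another is named: electronic energy, ωB97M-V/def2-TZVP//B3LYP-D3(BJ)/def2-SVP, the gas phase, with a barrier measured from the separated molecules. The members are compared by their exo transition states, and the endo ones are left out. On the direction of the gap: the blind forecast that the 2-chlorophenyl member would have the lower barrier holds: the barrier in electronic energy above the separated molecules at ωB97M-V/def2-TZVP//B3LYP-D3(BJ)/def2-SVP in the gas phase for the cyclobutyl member, 15.2 kcal/mol, is higher than that for the 2-chlorophenyl member, 13.5 kcal/mol. As for its size, the blind forecast of 2.5 kcal/mol for the gap by which the 2-chlorophenyl member would lie below the other, both barriers taken in electronic energy above the separated molecules at ωB97M-V/def2-TZVP//B3LYP-D3(BJ)/def2-SVP in the gas phase, came out 0.8 kcal/mol too large, which counts as a hit. Taken from one member to the other, the barrier in electronic energy above the separated molecules at ωB97M-V/def2-TZVP//B3LYP-D3(BJ)/def2-SVP in the gas phase of the cyclobutyl member lies 1.7 kcal/mol above that of the 2-chlorophenyl member.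

A gap in energy leaves open what has happened at each saddle point. By bond order is meant the Wiberg bond order in the IAO basis, by charge the IAO charge, at B3LYP-D3(BJ)/def2-SVP. The group stands on C8. The next bond to ask about is C5-C8, and with it the charges on the reacting atoms. The two members are about the same in the C5-C8 distance, the charge on C5, the charge on C9, the charge on C8 and the charge on O4, all at the transition state. The remaining new bond is C9-O4. C9-O4 at the transition state of the 2-chlorophenyl member, 2.09 Å, is shorter than that bond at the transition state of the cyclobutyl member, 2.13 Å. Which of the two bonds has made the greater progress in each saddle point? C5-C8 is further along than C9-O4 at the transition state of the 2-chlorophenyl member, and at the transition state of the cyclobutyl member, C9-O4 is less advanced than C5-C8. Where on the path does each saddle point stand? The transition state is central in both members.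

Where does the step end? The reaction energy in electronic energy between the separate, relaxed molecules of the two sides at ωB97M-V/def2-TZVP//B3LYP-D3(BJ)/def2-SVP in the gas phase for the 2-chlorophenyl member, -6.3 kcal/mol, and that for the cyclobutyl member, -6.7 kcal/mol, are about the same. And the barriers from the method that supplied the geometries? The barrier in electronic energy above the separated molecules at B3LYP-D3(BJ)/def2-SVP in the gas phase for the 2-chlorophenyl member, 12.9 kcal/mol, and that for the cyclobutyl member, 13.0 kcal/mol, are about the same.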